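Start with the groups around the reacting atoms in `COC(=O)C[C:2]1=[C:5](c2ccccc2)[O:3][C:8](=[O:10])[C:6]1=[O:9]>>COC(=O)C[C:2]([C:5](c1ccccc1)=[O:3])=[C:6]=[O:9].[C-:8]#[O+:10]`: a phenyl group sits on C5, a methylene group carrying a methyl ester sits on C2, and carbonyl oxygens sit on C8 and C6. The step drawn here, read from left to right, is a loss of carbon monoxide from a furan-2,3-dione to an alpha-oxoketene.

What is the reactant, then? It is a ring of five members, C2, C5, O3, C8 and C6, and O3 is its one ring oxygen. C2 and C5 share the carbon-carbon double bond of the ring. C5 bears the phenyl group and O3. C8 stands between O3 and C6 and carries O10, which makes it the carbonyl carbon of an ester inside the ring. C6 stands between C8 and C2 and carries O9, a ketone carbonyl. So the two carbonyl carbons, C8 and C6, are joined directly to each other.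

Which bonds break? Two of them: O3-C8 and C8-C6. Both belong to C8, so C8 leaves the ring with O10 as its one partner. That fragment is carbon monoxide, `[C-:8]#[O+:10]`, and C8-O10 is a triple bond in it.

What becomes of the rest? The ring is open. O3-C5 rises to a double bond, and O3 is now a ketone oxygen on C5, beside the phenyl group. C2-C5 drops to a single bond. C6-C2 rises to a double bond, and C6 now bears O9 and C2 as its two partners, the ketene carbon of `COC(=O)CC(=C=O)C(=O)c1ccccc1`.

Counted from the reactant at its lowest located minimum: electronic energies, gas phase, geometries from B3LYP-D3(BJ)/def2-SVP throughout. This step's barrier is 34.4 kcal/mol at M06-2X/def2-TZVP and 32.8 kcal/mol at ωB97M-V/def2-TZVP: it moves by -1.6 kcal/mol. That move has a median of -1.0 kcal/mol in its class (219 steps computed alike) and runs from -1.5 kcal/mol to -0.4 kcal/mol in eight of ten: this step lies under the lower end of that span. Add the class's median to a barrier at M06-2X/def2-TZVP: in eight of ten or more of these steps the sum lay within 0.6 kcal/mol of the barrier at ωB97M-V/def2-TZVP; on a next step of the class allow for as much. For this step the sum is 33.4 kcal/mol and the barrier at ωB97M-V/def2-TZVP 32.8 kcal/mol: 0.6 kcal/mol apart, within the allowance.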